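Two groups sit at the reacting atoms of `CC[C:9]#[N+:3][CH2-:5].CS[CH:4]=[CH2:1]>>CC[C:9]1=[N:3][CH2:5][CH2:1][C@H:4]1SC`: an ethyl group on C9 and a methylthio group on C4. The step drawn here, read from left to right, is a 1,3-dipolar cycloaddition of a nitrile ylide to an alkene.

The nitrile ylide, `CC[C:9]#[N+:3][CH2-:5]`, presents a chain of three atoms, C9, N3 and C5. C5 is a methylene end: it bears two hydrogens and the formal negative charge. N3, in the middle, bears the formal positive charge and carries no group of its own. C9 stands at the other end of the chain, joined to N3 by a triple bond as drawn, and its one substituent is the ethyl group, attached through a methylene carbon. The two ends of the ylide are therefore unlike, one with hydrogens alone and one with a carbon chain.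

The alkene, `CS[CH:4]=[CH2:1]`, is methyl vinyl sulfide, and its two ends are unlike as well. C4 bears one hydrogen and the sulfur atom, which in turn carries a methyl group. C1 is a methylene end with two hydrogens. Sulfur thus stands directly on a reacting atom, and C1 has no group at all.

The drawn product pairs the ends in one particular way: the ethyl-bearing C9 meets the sulfur-bearing C4, and the methylene end C5 meets the methylene end C1. Two bonds form, C9-C4 and C5-C1, and none is marked as breaking. C4-C1 drops to a single bond. The link between N3 and its ethyl-bearing neighbour, drawn triple in the ylide, is drawn double in the product, and the formal charges are gone. No bond inside the ethyl group or the methylthio group changes.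

The product, `CC[C:9]1=[N:3][CH2:5][CH2:1][C@H:4]1SC`, contains a five-membered ring. Its ring atoms, in order, are C9, N3, C5, C1 and C4. C5 and C1 are now neighbouring methylene groups, and N3 stays bonded to C5. The ethyl group remains on C9, and the methylthio group remains on C4, the ring atom next to C9. C4 keeps its one hydrogen and is drawn as a stereocentre with a single configuration.

Energies are electronic, at B3LYP-D3(BJ)/def2-SVP in the gas phase, counted from the complex of the two partners; how far a bond has come means the share made of its change in Wiberg bond order between the path's two ends. 10.2 kcal/mol up to the saddle point, -65.9 kcal/mol from end to end of the path. At the saddle point C9-C4 measures 2.39 Å (bond order 0.23) and C5-C1 measures 2.52 Å (bond order 0.25). The 166 steps of its class, computed alike, have a median of 23% for how far the two forming bonds have come at the saddle point, and eight of ten lie between 17% and 27%; here it is 24% on the mean: this step lies inside that span. Of these steps the half with a reaction energy of -61.9 kcal/mol or under has its saddle points at a median of 22%, the other half at 24%: in this class the bonds have come less far at the saddle points of the more downhill steps; this step is of the more downhill half. Beside two other classes computed alike, from the most downhill on, each with its median reaction energy and the median of how far the bonds have come at its saddle points: this step's class, 166 steps: -61.9 kcal/mol, 23%; a transfer of two hydrogens from formic acid to an imine, drawn as one step, 37 steps: -17.3 kcal/mol, 50%; a [1,5]-sigmatropic shift of a silyl group around a cyclopentadiene ring, 152 steps: +1.4 kcal/mol, 51%. Eight of ten or more of the steps of this step's class keep within 6 points of its median; allow for as much on a next step of the class; less far the more downhill that next step is. This step's reaction energy is better taken from ωB97M-V/def2-TZVP, which on the same geometries gives -73.3 kcal/mol. At ωB97M-V/def2-TZVP the median reaction energy for this step's class would be about -70 kcal/mol in place of -61.9 kcal/mol.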